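Which bonds have to be made in `O=[C:3]=[CH:4]Cl.FC[CH:8]=[O:5]>>O=[C:3]1[C@@H:4](Cl)[C@@H:8](CF)[O:5]1`, C4-C8 and C3-O5, and what happens to C4-C3 and C8-O5?

As drawn, from left to right, this step is a [2+2] cycloaddition of a ketene with a carbonyl compound to a beta-lactone.

Let us go through it slowly, beginning on the left. The ketene has a central carbon, C3, double-bonded to an oxygen on one side and to C4 on the other; C4 carries a chlorine and a hydrogen. The aldehyde has its carbonyl carbon, C8, double-bonded to O5, and C8 carries a hydrogen and a fluoromethyl group.

The new bond C4-C8 joins the chlorine-bearing carbon to the aldehyde carbon. The new bond C3-O5 joins the central carbon of the ketene to the aldehyde oxygen. C4-C3 drops to a single bond, and C8-O5 drops to a single bond. The product is a four-membered ring of three carbons and one oxygen, with a carbonyl oxygen outside the ring. C4 and C8 are its two stereocentres, each drawn with a defined configuration.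

The comparison is of electronic energies in the gas phase; by reaction energy is meant the difference between the separate, relaxed molecules of the two sides; both levels are run on one set of geometries, from B3LYP-D3(BJ)/def2-SVP.

This step's reaction energy reads -37.3 kcal/mol at M06-2X/def2-TZVP and -38.5 kcal/mol at ωB97M-V/def2-TZVP; the shift is -1.2 kcal/mol.

Within the class, over 383 counted steps, the same change of level shifts the reaction energy by -1.7 kcal/mol in the median, by -2.2 kcal/mol to -1.2 kcal/mol in eight of ten; among those counted, this step lies at the upper end of that span.

Given a further step of the class, the estimate of the reaction energy at ωB97M-V/def2-TZVP is the value at M06-2X/def2-TZVP less 1.7 kcal/mol, give or take 0.5 kcal/mol (how far that span reaches from its median); what the margin covers is the shift's spread among the counted steps, not the error of either level.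

This step by the rule: -37.3 kcal/mol less 1.7 kcal/mol comes to -39.0 kcal/mol, where ωB97M-V/def2-TZVP gives -38.5 kcal/mol; the difference, 0.5 kcal/mol, is inside the margin.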